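`C[Se@@:1](=[O:4])[CH:9]1CCC(C=O)(C=O)C[CH2:3]1`

Start with what sits where. The selenium Se1 carries a methyl group, a double-bonded oxygen O4 and the ring carbon C9, and it is drawn as a stereocentre. C3 is the ring neighbour of C9 and holds the hydrogen H3. The ring has six carbons, and one of them carries two formyl groups. Going from C9 away from C3, two methylene groups lead to that carbon, and one further methylene group links it to C3. Neither formyl group takes part in the change as drawn: both stand on the same carbon on the two sides of the arrow.

The reaction is `C[Se@@:1](=[O:4])[CH:9]1CCC(C=O)(C=O)C[CH2:3]1>>C[Se:1][OH:4].O=CC1(C=O)CC[CH:9]=[CH:3]C1`.

The step drawn here, read from left to right, is a selenoxide syn elimination.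

Compare the two sides atom by atom. H3 starts on C3 and ends on O4, so H3-O4 forms and H3-C3 breaks. C9-Se1 breaks as well. C3-C9 rises to a double bond, and Se1-O4 drops to a single bond. Se1 leaves the ring with its methyl group and with O4, which now bears the former H3, and the second product is the ring with its two formyl groups still in place.

Now to the calculation. What follows is electronic energy at B3LYP-D3(BJ)/def2-SVP in the gas phase, with each barrier counted from the minimum at the reactant end of the path, wherever nothing else is named. By bond order is meant the Wiberg bond order in the IAO basis, by charge the IAO charge. The path runs in one stage. The atoms to watch are H3, O4, C3, C9 and Se1, and the three bonds to read are H3-O4, H3-C3 and C9-Se1. At 1% of the stretch of the path in which the bonds change, the electronic energy at B3LYP-D3(BJ)/def2-SVP in the gas phase is 4.9 kcal/mol above the minimum at the reactant end of the path, with H3-O4 at 2.12 Å (bond order 0.04), H3-C3 at 1.10 Å (0.90), C9-Se1 at 2.08 Å (0.79).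

Where does the transition state lie? The transition state comes at 62% of the stretch of the path in which the bonds change.

How far have the three bonds gone by then, on the measure of bond order? The three forming and breaking bonds have made 44% of their change in bond order at the transition state, on average: by that measure (under 40% early, over 60% late) it is central; where it lies on the way, in per cent of the stretch, is another measure.

How high is the climb to that transition state? The calculation finds a barrier that comes to 16.5 kcal/mol above the minimum at the reactant end of the path, in electronic energy at B3LYP-D3(BJ)/def2-SVP in the gas phase. Right beside it stands a barrier that comes to 25.1 kcal/mol above the minimum at the reactant end of the path, in electronic energy at ωB97M-V/def2-TZVP//B3LYP-D3(BJ)/def2-SVP in the gas phase.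

Back to the same three bonds, with H3 and Se1 as the atoms to look at. At 62% of the stretch of the path in which the bonds change, the electronic energy at B3LYP-D3(BJ)/def2-SVP in the gas phase is 16.5 kcal/mol above the minimum at the reactant end of the path, with H3-O4 at 1.36 Å (bond order 0.34), H3-C3 at 1.26 Å (0.55), C9-Se1 at 2.52 Å (0.45). From the point at 62% of that stretch the energy has 28.1 kcal/mol yet to fall to the minimum at the product end of the path. The calculation gives a -11.6 kcal/mol reaction energy between the minima at the two ends of the path, in electronic energy at B3LYP-D3(BJ)/def2-SVP in the gas phase.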